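For the step `C[C:4](C)=[C:9]=O.C[Si](C)(C)[C:7]#[CH:1]>>C[Si](C)(C)[C:7]1=[CH:1][C:9](=O)[C:4]1(C)C`, which bonds are made and which are lost, what sits at the reacting atoms, and where does the step stand within its class? As drawn, from left to right, this step is a [2+2] cycloaddition of a ketene with an alkyne to a cyclobutenone.

The bonds to be made are C4-C7 and C9-C1, two new carbon-carbon single bonds between the two reactants. In the ketene, C4-C9 drops to a single bond. In the alkyne, C1-C7 drops to a double bond. Neither of these two pairs of atoms comes apart, and none of the drawn bonds is gone. The ketene is a chain of C4, C9 and oxygen joined by two double bonds, with two methyl groups on C4. The alkyne has C7 and C1 joined by a triple bond, with a trimethylsilyl group on C7 and a hydrogen on C1. The new bonds pair the dimethyl carbon C4 with the silyl-bearing C7, and the carbonyl carbon C9 with the hydrogen-bearing C1. The product is a four-membered ring running C4, C7, C1, C9 and back to C4. Within it, C9 is a ketone carbon flanked by C4 and C1, and C4 has four carbon neighbours: two methyl groups, C7 and C9.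

By reaction energy is meant the difference between the separate, relaxed molecules of the two sides; the geometries come from B3LYP-D3(BJ)/def2-SVP and stay the same at both levels; the energies are electronic, in the gas phase. For this step the calculation gives a reaction energy of -31.4 kcal/mol at B3LYP/def2-SVP and of -39.9 kcal/mol at B3LYP-D3(BJ)/def2-SVP: a shift of -8.5 kcal/mol. In this class, with 76 steps counted, the shift has its median at -5.5 kcal/mol; -7.5 kcal/mol to -4.1 kcal/mol holds eight of ten; among those counted, this step lies under that span. As to a further step of the class, the reaction energy at B3LYP-D3(BJ)/def2-SVP is estimated as the one at B3LYP/def2-SVP less 5.5 kcal/mol; 2.0 kcal/mol is the margin (how far that span reaches from its median); that margin is on the change of level alone. Worked on this step, -31.4 kcal/mol less 5.5 kcal/mol makes -36.9 kcal/mol; the calculation at B3LYP-D3(BJ)/def2-SVP has -39.9 kcal/mol, 3.0 kcal/mol away, outside the margin.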